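`CC(=O)[C:3]#[N+:6][S-:1].CC(C)(C)[C:7]#[CH:4]`

Two bonds have to be made, C3-C4 and S1-C7, each joining an atom of one molecule to an atom of the other, and the drawn reaction marks no bond as broken. The change as drawn is `CC(=O)[C:3]#[N+:6][S-:1].CC(C)(C)[C:7]#[CH:4]>>CC(=O)[c:3]1[n:6][s:1][c:7](C(C)(C)C)[cH:4]1`. One of the two molecules, `CC(=O)[C:3]#[N+:6][S-:1]`, holds a chain of three atoms: C3 is joined to N6 by a triple bond, and N6 is joined to S1 by a single bond. As drawn, N6 carries a formal positive charge and S1 a formal negative charge, and S1 has no other neighbour. C3 carries an acetyl group, whose carbonyl carbon is bonded directly to C3; the carbonyl oxygen and the methyl group of the acetyl stand one bond further out. The other molecule, `[CH:4]#[C:7]C(C)(C)C`, is a terminal alkyne, with a triple bond between C4 and C7. C4 carries one hydrogen. C7 carries a tert-butyl group, whose central carbon is bonded directly to C7 and holds three methyl groups.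

The product, `CC(=O)[c:3]1[cH:4][c:7](C(C)(C)C)[s:1][n:6]1`, is an isothiazole with an acetyl group and a tert-butyl group on the ring. Its ring has five members: one sulfur, one nitrogen and three carbons. Read round the ring, the atoms run S1, N6, C3, C4, C7 and back to S1. C3-N6 and C4-C7 are drawn as triple bonds in the reactants and as ring bonds in the product. The acetyl group stays on C3, the ring carbon next to N6. The tert-butyl group stays on C7, the ring carbon next to S1. The hydrogen stays on C4, which lies between C3 and C7. The product carries no formal charges, and every atom of both molecules appears in it.

As drawn, this reaction is a 1,3-dipolar cycloaddition of a nitrile sulfide to an alkyne; a card of that class is counted over 41 such reactions that we have computed ourselves, each with a path that joins its two ends; all of them are computed here along the path that bonds the substituted carbon of the alkyne to the sulfur end of the dipole, and pair a nitrile sulfide with a terminal alkyne. A barrier counts from the separated molecules; all energies are electronic, at ωB97M-V/def2-TZVP//B3LYP-D3(BJ)/def2-SVP in the gas phase. The card's median barrier is 8.4 kcal/mol, and eight of ten of its barriers lie between 5.6 kcal/mol and 11.5 kcal/mol. How far such an estimate carries, the members show: left out in turn and given the median of the others, they are missed by 1.9 kcal/mol on the mean; for 44% of them the estimate lies within two kcal/mol. The card's estimate for this reaction, made without it, comes to 8.5 kcal/mol. The barrier from the calculation itself is 6.3 kcal/mol. Among the card's barriers this one lies inside the span that holds eight of ten. The estimate is 2.2 kcal/mol too high; this miss is about as large as the card's mean error, 1.9 kcal/mol. At the saddle point, for C3-C4 the card's middle eight tenths run from 2.16 Å to 2.36 Å, the card's estimate is 2.24 Å, the calculated length 2.11 Å; for S1-C7 the card's middle eight tenths run from 2.71 Å to 3.32 Å, the card's estimate is 2.84 Å, the calculated length 3.48 Å. As judged by how far its bonds have changed, the saddle point is early.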